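`[F:2][C:5][F:4].CC(C)(c1ccco1)[C:8]#[CH:9]`

We start with what stands on the board: C5 carries two fluorine atoms, C9 carries a hydrogen, and C8 carries a quaternary carbon with two methyl groups and a furan ring, as in `[F:2][C:5][F:4].CC(C)(c1ccco1)[C:8]#[CH:9]>>CC(C)(c1ccco1)[C:8]1=[CH:9][C@@:5]1([F:2])[F:4]`. The alkyne is terminal, with C8 and C9 joined by the triple bond. Two bonds form, C5-C9 and C5-C8, and both run to the carbene carbon.

The step drawn here, read from left to right, is an addition of a singlet carbene to an alkyne (a cyclopropene forms).

What would we expect from the drawing alone? The forecaster reasoned that the fluorine lone pairs would feed the empty p orbital of the carbene. That donation should leave a tame, electrophilic carbene with a real barrier to cross. The forecaster argued that an alkyne should react less readily than a comparable alkene, with its shorter and stiffer pi bond. For the overall energy the forecaster reasoned that two carbon-carbon sigma bonds would replace one pi bond. The carbene would give up its stabilization, and the small ring should take back part of the gain. The forecaster concluded that the addition should be clearly exothermic but less so than a carbene adding to an alkene.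

Now we fix our convention. The setting, unless another is named: electronic energy, ωB97M-V/def2-TZVP//B3LYP-D3(BJ)/def2-SVP, the gas phase, with a barrier measured from the separated molecules. The calculation finds a barrier that comes to 11.9 kcal/mol in electronic energy above the separated molecules at ωB97M-V/def2-TZVP//B3LYP-D3(BJ)/def2-SVP in the gas phase. On the height of that climb, the blind forecast of 14.0 kcal/mol for the barrier in electronic energy above the separated molecules at ωB97M-V/def2-TZVP//B3LYP-D3(BJ)/def2-SVP in the gas phase came out 2.1 kcal/mol too high.

Next we walk through the kinds of energy. Zero-point energy is the vibrational energy that a molecule keeps even in its lowest state. With that term we reach a barrier that comes to 12.6 kcal/mol in electronic energy with zero-point energy above the separated molecules at ωB97M-V/def2-TZVP//B3LYP-D3(BJ)/def2-SVP in the gas phase. Enthalpy brings a barrier that comes to 12.2 kcal/mol in enthalpy above the separated molecules at ωB97M-V/def2-TZVP//B3LYP-D3(BJ)/def2-SVP in the gas phase. For free energy we write down a barrier that comes to 23.5 kcal/mol in free energy (harmonic, 1 atm) above the separated molecules at ωB97M-V/def2-TZVP//B3LYP-D3(BJ)/def2-SVP in the gas phase. The low-mode treatment brings a barrier that comes to 24.5 kcal/mol in free energy (low modes after Grimme, 1 atm) above the separated molecules at ωB97M-V/def2-TZVP//B3LYP-D3(BJ)/def2-SVP in the gas phase. Then comes the standard state, and we write a barrier that comes to 21.6 kcal/mol in free energy (harmonic, 1 M) above the separated molecules at ωB97M-V/def2-TZVP//B3LYP-D3(BJ)/def2-SVP in the gas phase. With the low-mode treatment we have a barrier that comes to 22.6 kcal/mol in free energy (low modes after Grimme, 1 M) above the separated molecules at ωB97M-V/def2-TZVP//B3LYP-D3(BJ)/def2-SVP in the gas phase.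

Now we move the zero of the count to the complex of the two partners. There we write a barrier that comes to 14.0 kcal/mol in electronic energy above the complex of the two partners at ωB97M-V/def2-TZVP//B3LYP-D3(BJ)/def2-SVP in the gas phase. In free energy we write a barrier that comes to 15.8 kcal/mol in free energy (harmonic, 1 atm) above the complex of the two partners at ωB97M-V/def2-TZVP//B3LYP-D3(BJ)/def2-SVP in the gas phase. How far apart do the two zeros lie? Counted from the complex of the two partners the barrier in electronic energy at B3LYP-D3(BJ)/def2-SVP in the gas phase is 3.7 kcal/mol higher than counted from the separated molecules. One caution: in a basis of this size each partner borrows the other's basis functions once the two are close, which lowers the complex and the transition state by a few kcal/mol against the separated molecules (basis-set superposition).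

Where does the step lead? Our path ends with a reaction energy that comes to -54.2 kcal/mol in electronic energy between the minima at the two ends of the path at B3LYP-D3(BJ)/def2-SVP in the gas phase. We also write a reaction energy that comes to -49.2 kcal/mol in electronic energy between the minima at the two ends of the path at ωB97M-V/def2-TZVP//B3LYP-D3(BJ)/def2-SVP in the gas phase. The board then shows a reaction energy that comes to -51.3 kcal/mol in electronic energy between the separate, relaxed molecules of the two sides at ωB97M-V/def2-TZVP//B3LYP-D3(BJ)/def2-SVP in the gas phase. The blind forecast of -42.0 kcal/mol for the reaction energy in electronic energy between the separate, relaxed molecules of the two sides at ωB97M-V/def2-TZVP//B3LYP-D3(BJ)/def2-SVP in the gas phase came out 9.3 kcal/mol too high.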